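Compound P, `c1cc[c:6](cc1)[C:3]([N:2]1[CH2:4]CO[C@@H](CNC(c2ccccc2Cl)=O)[CH2:1]1)=[O:5]`, opens at a benzene ring with a chlorine beside its carbonyl group. That carbonyl carbon holds a secondary amide nitrogen, and a methylene leads on to a stereocentre of a morpholine ring. From the stereocentre, one path through the ring runs by way of C1 to N2; the other passes the ring oxygen, a further methylene and C4, and reaches N2 from the opposite side. N2 carries C3, which bears O5 and the phenyl ring attached at C6.

Compound Q, `c1ccccc1-c1c2[CH2:7][N:10]([CH2:12]COc2ncc1)[C:9]([c:11]1cc(C(F)(F)F)cc(C(F)(F)F)c1)=[O:8]`, opens at a benzene ring with a pair of trifluoromethyl groups, both meta to C11. C11 is bonded to C9, which bears O8 and joins N10. N10 sits in an oxazepine ring fused to a pyridine. C7 links N10 to a pyridine carbon, whose neighbour in the pyridine ring holds a phenyl group, while C12 leads through a further methylene to the ring oxygen, itself attached to the pyridine carbon beside the pyridine nitrogen.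

In each the step is a rotation about the bond from carbon to nitrogen in a tertiary amide. Alike in the drawings are the aryl group on the carbonyl carbon and the pair of methylene carbons on the ring nitrogen. The ring around that nitrogen and the substituents on the aryl group differ. Both energies and geometries come from the neural network potential OrbMol v2. Which ring carbon faces the carbonyl oxygen at each end?

In the first minimum C4 of compound P stands on the side of O5, and in the second minimum C1 does. The torsion angle O5-C3-N2-C1 of compound P moves from about 155° through 61° at the saddle to about 0°, and at the transition state the torsion O5-C3-N2-C4 of compound P comes to -61°; it is about 0° in the first minimum and about -150° in the second minimum. At the saddle point both groups on N2 of compound P lean toward O5, one on each face of the carbonyl plane. How does the axis respond at the top? C3-N2 of compound P moves from 1.37 Å through 1.44 Å in the transition structure to 1.37 Å, and at the saddle point the sum of the three bond angles at N2 of compound P comes to about 330°; it is 357° in the first minimum and 354° in the second minimum. C3-O5 of compound P is 1.22 Å in the first minimum, 1.21 Å at the transition state and 1.22 Å in the second minimum. C3-C6 of compound P turns as well on the way, and C3-C6 of compound P goes from 1.50 Å in the first minimum to 1.49 Å at the saddle point and to 1.50 Å in the second minimum.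

The same reading carries over to the second drawing. In the first minimum C12 of compound Q stands on the side of O8, and in the second minimum C7 does. The dihedral angle O8-C9-N10-C12 of compound Q moves from about 0° through 68° at the saddle to about 160°, and the torsion angle O8-C9-N10-C7 of compound Q moves from about -155° through -58° at the saddle to about 5°. At the saddle point both groups on N10 of compound Q lean toward O8, one on each face of the carbonyl plane. C9-N10 of compound Q goes from 1.36 Å in the first minimum to 1.44 Å in the transition structure and to 1.37 Å in the second minimum, and at the saddle point the total of the bond angles around N10 of compound Q comes to about 335°; it is 354° in the first minimum and 356° in the second minimum. In the first minimum C9-O8 of compound Q is 1.22 Å, at the saddle point 1.21 Å, in the second minimum 1.22 Å. C9-C11 of compound Q turns as well on the way, and C9-C11 of compound Q moves from 1.50 Å through 1.49 Å in the transition structure to 1.50 Å.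

The potential was trained to match ωB97M-V in def2-TZVPD. What, then, does each crossing cost?

The scale is gas-phase electronic energy, from the starting minimum. The computation returns a climb of 11.4 kcal/mol to the saddle point for compound P and a saddle point 17.5 kcal/mol above the start for compound Q. A single starting conformer stands behind each barrier. The end minus the start of compound P is 0.5 kcal/mol, too little to call one the lower. The step of compound Q ends 6.5 kcal/mol above its start, leaving a return barrier of compound Q of 11.0 kcal/mol.

From compound P to compound Q the barrier goes up by 6.1 kcal/mol. The comparison sets a morpholine beside a fused oxazepine, and a plain phenyl beside an aryl group with trifluoromethyl substituents. These are different molecules, so a gap in barrier need not come from the axis alone. Both drawings also carry groups away from the axis, the secondary amide of compound P and the phenyl on the pyridine of compound Q. One transition state was found in each molecule, and more may exist.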